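Let us start with what the forecaster could see, and what it could not. It had the two drawn structures, the list of bonds that change, and the method to be used. It had no number at all from the calculation. You are in the same position for now. Look at the reactant `C/[C:4](N)=[C:2](\N)C[C:5](O)=[O:9]` and the product `C[C:4]1(N)[O:9][C:5]2(O)C[C:2]21N`.

What can you read off the drawings? C4 and C2 are joined by a double bond, each carries an amino group, and C4 also carries a methyl group. A single methylene carbon links C2 to C5, the carbon of the acid group, which holds a hydroxyl group and the doubly bonded O9. In the product, C5-C2 forms and C4-O9 forms. The double bond C2-C4 drops to a single bond, and C5-O9 drops to a single bond as well. How many rings close? Two: a ring of four atoms made of C4, O9, C5 and C2, and a ring of three atoms made of C5, the methylene carbon and C2. The two rings share one edge.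

Now the reasoning from the structures alone. The forecaster reasoned that building two small fused rings while giving up both double bonds should make the step strongly uphill. It reasoned that the one-carbon tether would force a cost in bond angles already at the transition state, so the barrier should be high. The forecaster thought that C2 would attack the acid carbon, and that the positive character growing on C4 would be held by its amino and methyl groups. From this it expected the carbon-carbon bond to be shorter at the saddle point than the carbon-oxygen bond. Because the step should be so uphill, the forecaster expected a late transition state with both new bonds fairly short.

What does the calculation give for the geometry? The saddle point is a ring of four reacting atoms and shows 1.57 Å for C5-C2 and 2.17 Å for C4-O9 at the transition state. For scale, the finished product has a C5-C2 distance of 1.51 Å at the product end of the path and a C4-O9 distance of 1.51 Å. The motion across the saddle point has a single imaginary frequency of 482i cm-1, and within it C4-O9 makes up 80% of the stretching of the two forming bonds in the imaginary mode.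

How far has each bond come? A word on definitions is needed here: bond orders are Wiberg bond orders in the IAO basis and charges are IAO charges, at B3LYP-D3(BJ)/def2-SVP. With that settled, C5-C2 has made 84% of its change in bond order at the transition state, while C4-O9 has made 30% of its change in bond order. On the pair as a whole, the two forming bonds have made 57% of their change in bond order on average. Where does the charge go? The calculation gives a charge of 0.32 e on C4 and a charge of -0.68 e on O9. As for the course of the path, the path runs in one stage, and along the path C5-C2 changes before C4-O9.

Now you need an energy, and with it a convention: the level is ωB97M-V/def2-TZVP//B3LYP-D3(BJ)/def2-SVP in the gas phase and the energies are given in electronic energy, unless something else is named; a barrier is counted from the minimum at the reactant end of the path. The calculation gives a 62.8 kcal/mol barrier in electronic energy above the minimum at the reactant end of the path at ωB97M-V/def2-TZVP//B3LYP-D3(BJ)/def2-SVP in the gas phase. The far side of the path lies at a reaction energy of 45.3 kcal/mol in electronic energy between the minima at the two ends of the path at ωB97M-V/def2-TZVP//B3LYP-D3(BJ)/def2-SVP in the gas phase.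

That leaves the guesses, one at a time. On the carbon-carbon distance: the blind forecast of 1.95 Å for C5-C2 at the transition state came out 0.38 Å too long. On the carbon-oxygen distance: the forecast of 2.05 Å for C4-O9 came out 0.12 Å too short, which counts as a hit. On the place of the saddle point along the path: the blind forecast that the transition state would be late does not hold: the saddle point is central. On the height of the climb: the blind forecast of 52.0 kcal/mol for the barrier in electronic energy above the minimum at the reactant end of the path at ωB97M-V/def2-TZVP//B3LYP-D3(BJ)/def2-SVP in the gas phase came out 10.8 kcal/mol too low.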